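`C/[C:8](=[CH:9]/[CH:6]=[CH2:7])[CH:3]=[CH2:5]>>C[C:8]1=[CH:3][CH2:5][CH2:7][CH:6]=[CH:9]1`

`N#C/[C:8](=[CH:9]/[CH:6]=[CH2:7])[CH:3]=[CH2:5]>>N#C[C:8]1=[CH:3][CH2:5][CH2:7][CH:6]=[CH:9]1`

Each of the two reactions drawn here, read from left to right, is a 6 pi electrocyclic ring closure.

In both reactions the same six carbons react, as an open chain with three double bonds: C3-C5, C9-C8 and C7-C6 are double as drawn, while C8-C3 and C6-C9 are single. The chain ends, C5 and C7, are methylene carbons. C7-C5 forms and closes the ring, and no bond breaks. C3-C5, C7-C6 and C9-C8 each drop to a single bond. C8-C3 and C6-C9 each rise to a double bond. One group is changed: the methyl member carries a methyl group on C8, the cyano member a cyano group on C8. C8 is an inner carbon of the chain; it neither gains nor loses a neighbour, staying bonded to C3, C9 and the group. Its neighbour C3 is bonded to the reacting end C5. Each product is a cyclohexadiene, a ring of six carbons with two double bonds, and the group stays on a carbon of one of these double bonds.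

The zero of both barriers is the reactant at its lowest located minimum; every barrier below is an electronic energy at B3LYP-D3(BJ)/def2-SVP; the energies in both media rest on the geometries optimised in the gas phase; gaps of 1.0 kcal/mol or less are left uncalled. In the gas phase the calculation gives 28.9 kcal/mol for the methyl member and 28.0 kcal/mol for the cyano member: the two lie 0.9 kcal/mol apart, too close to call. The barriers in a conductor-like polarizable continuum model of toluene are 29.1 kcal/mol for the methyl member and 27.8 kcal/mol for the cyano member; between the two lies a gap of 1.3 kcal/mol, the cyano member being the lower. Set against the gas phase, the conductor-like model of toluene moves the methyl member's barrier by +0.2 kcal/mol and the cyano member's by -0.2 kcal/mol; the gap between the two, counted as the cyano member's barrier less the methyl member's, changes from -0.9 kcal/mol to -1.3 kcal/mol, by 0.4 kcal/mol. Across 108 counted pairs of 88 reactions in this class, 0.1 kcal/mol is the median size of a barrier's move and 0.1 kcal/mol that of a gap's; eight of ten gaps move by 0.3 kcal/mol or less; 74 of the pairs have a gap that is called in the gas phase: in the conductor-like model of toluene the order is kept in 70 of these, turned round in none and too close to call in 4; this pair is one of those counted. Should a further pair of this class come up, the gap in the conductor-like model of toluene is estimated as the gap in the gas phase, plus or minus 0.3 kcal/mol in eight cases of ten; a barrier's own median move, 0.1 kcal/mol, does not exceed a gap's 0.1 kcal/mol; the 0.3 kcal/mol comes from the spread of the gaps' moves and says nothing of the error of the continuum model. This pair's own move of the gap, 0.4 kcal/mol, lies beyond the 0.3 kcal/mol that covers eight cases of ten; in the gas phase the two are too close to call; in the conductor-like model of toluene the cyano member has the lower barrier.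

How often such an estimate holds was counted on some computed cases of the class; for further cases it may hold less often.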